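On seeing `C#CC[C:2](=C)[CH:6](C)[OH:4]` fall apart into `[H]/[O+:4]=[C-:6]/C` and `C#CC[CH:2]=C`, the forecaster thought of a carbene insertion into a carbon-hydrogen bond, played backwards. The drawn structures say what has to happen. H6 sits on the carbinol carbon C6, next to the hydroxyl oxygen O4 and a methyl group. C6 is joined to the alkene carbon C2, which also carries the propargyl chain. C6-H6 breaks, C6-C2 breaks and C2-H6 forms. C6 is left with only the hydroxyl and the methyl group, and C2 ends up as an ordinary alkene carbon bearing a hydrogen.

The forecaster reasoned that the products should lie very high in energy, since two bonds are given up and the carbene fragment would be a costly thing to make. It reasoned that the oxygen next to C6 would help the carbene somewhat, but it thought this help would not make the step cheap. The forecaster argued that the reverse step should go with almost no barrier of its own, so that the forward barrier would be the cost of the products plus a small increment. From so costly a step the forecaster concluded that the transition state should be late and look like the products. It pictured H6 beyond the midpoint of its journey, with the new bond to C2 expected to be only a little stretched. The old bond to C6 was expected to be pulled well past its resting length.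

Now to the optimised saddle point, where H6, C2 and C6 form a three-membered ring and O4 stands outside it. The travelling hydrogen comes into view with C2-H6 measuring 1.43 Å at the transition state, against C2-H6 measuring 1.10 Å at the product end of the path. The blind forecast of 1.25 Å for C2-H6 at the transition state was 0.18 Å too short. On the other side of the hydrogen, the structure starts from C6-H6 measuring 1.11 Å at the reactant end of the path and shows C6-H6 measuring 1.23 Å at the transition state. For this bond, the forecast of 1.45 Å for C6-H6 was 0.22 Å too long. The carbon-carbon link goes from C6-C2 measuring 1.52 Å at the reactant end of the path to C6-C2 measuring 2.32 Å at the transition state.

Lengths are one view of the saddle point, bond orders another; by bond order is meant the Wiberg bond order in the IAO basis, by charge the IAO charge, at B3LYP-D3(BJ)/def2-SVP. In these terms C2-H6 has covered 34% of the way to its product bond order at the transition state, and C6-H6 has covered 34% of the way to its product bond order. For the carbon skeleton, C6-C2 has covered 52% of the way to its product bond order. The oxygen takes part too, as seen in C6-O4 with a bond order of 1.21. Over the whole set, on average the three forming and breaking bonds stand at 40% of their change in bond order. As to where the saddle point lies on the path, the blind forecast that the transition state would be late does not hold: this is a central transition state.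

What remains is the height of the climb. A word on conventions: what follows is electronic energy at ωB97M-V/def2-TZVP on geometries from B3LYP-D3(BJ)/def2-SVP in the gas phase wherever nothing else is named, with each barrier counted from the minimum at the reactant end of the path. The products come out with a reaction energy in electronic energy between the minima at the two ends of the path at ωB97M-V/def2-TZVP//B3LYP-D3(BJ)/def2-SVP in the gas phase that comes to 57.1 kcal/mol. The calculation then arrives at a barrier in electronic energy above the minimum at the reactant end of the path at ωB97M-V/def2-TZVP//B3LYP-D3(BJ)/def2-SVP in the gas phase that comes to 87.1 kcal/mol. Set against that figure, the blind forecast of 76.0 kcal/mol for the barrier in electronic energy above the minimum at the reactant end of the path at ωB97M-V/def2-TZVP//B3LYP-D3(BJ)/def2-SVP in the gas phase was 11.1 kcal/mol too low. The guess of almost no barrier for the reverse step was also too low at this level, where the saddle point lies well above the products.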